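The reactant `O=C1CNC[C@@H]1O` is a five-membered ring that holds one nitrogen, a ketone and a secondary alcohol. With labels it reads `C1N[CH2:7][C@H:3]([OH:9])[C:1]1=[O:8]`. The carbonyl carbon C1 bears O8 and is bonded directly to C3, the carbon that carries the hydroxyl group made of O9 and H9. The methylene carbon C7 sits on the other side of C3 and links it to the ring nitrogen. In the product `[O:9]=[CH:3][C:1]1([OH:8])CN[CH2:7]1` the ring has four members, C1 carries a hydroxyl group, and C3 stands outside the ring as an aldehyde carbon.

Four bonds must therefore be made or unmade. C7-C1 forms and C3-C7 breaks, which moves the methylene carbon from one neighbour to the other. O8-H9 forms and O9-H9 breaks, which moves the hydrogen from one oxygen to the other. As drawn, O9-C3 rises to a double bond and C1-O8 drops to a single bond. The reacting atoms form a ring of six atoms at the transition state.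

A forecaster who saw only the structures reasoned as follows. It mistook the migrating carbon for a plain methylene with no substituent to help it, though C7 bears the ring nitrogen, a lone-pair donor, and it reasoned that no acid or base is at hand. The forecaster argued that the four-membered product ring would make the step costly in energy, so it expected a high barrier. It also expected a transition state that lies late, with C7 already close to C1. The forecaster thought that O8 could accept the hydrogen only once the methylene carbon had largely arrived at C1. The path should therefore run in two stages, the carbon shift and then the hydrogen relay. Within that relay the forecaster expected the loosening of one oxygen-hydrogen bond and the tightening of the other to go together.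

Two conventions are needed for the walk along the path. On energies, unless something else is named, an energy here is an electronic energy at B3LYP-D3(BJ)/def2-SVP in the gas phase, and a barrier is counted from the minimum at the reactant end of the path. On bonding, the bond orders are of Wiberg's kind, in the IAO basis.

What do the two carbon-carbon contacts and the position of H9 between the oxygens look like at a point on the reactant side? The calculation gives that 25% into the stretch of the path in which the bonds change, the electronic energy at B3LYP-D3(BJ)/def2-SVP in the gas phase stands at 25.2 kcal/mol above the minimum at the reactant end of the path; C7-C1 is 2.18 Å long (bond order 0.09), O8-H9 is 1.68 Å long (0.12), C3-C7 is 1.83 Å long (0.76), O9-H9 is 1.00 Å long (0.74).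

Where does the top of the path lie? According to the calculation, the transition state lies at 50% of the stretch of the path in which the bonds change. The calculation gives for this climb a barrier of 50.8 kcal/mol in electronic energy above the minimum at the reactant end of the path at B3LYP-D3(BJ)/def2-SVP in the gas phase. Single-point energies on the same geometries give a barrier of 54.7 kcal/mol in electronic energy above the minimum at the reactant end of the path at ωB97M-V/def2-TZVP//B3LYP-D3(BJ)/def2-SVP in the gas phase. On the height, the blind forecast of 49.0 kcal/mol for the barrier in electronic energy above the minimum at the reactant end of the path at B3LYP-D3(BJ)/def2-SVP in the gas phase came out 1.8 kcal/mol too low, which counts as a hit. On the position, the blind forecast that the transition state would be late holds: judged by how far the bond changes have come, the transition state is late.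

Beyond the top, the thing to look at is the new ring bond from C7, set beside the hydrogen and its two oxygens. There the calculation gives that 76% into the stretch of the path in which the bonds change, the electronic energy at B3LYP-D3(BJ)/def2-SVP in the gas phase stands at 43.9 kcal/mol above the minimum at the reactant end of the path; C7-C1 is 1.91 Å long (bond order 0.61), O8-H9 is 0.99 Å long (0.75), C3-C7 is 2.20 Å long (0.17), O9-H9 is 1.83 Å long (0.10).

Which of the changes comes when? For the hydrogen and the new carbon-carbon bond, along the path C7-C1 lags behind O8-H9. The forecast that the methylene carbon would largely arrive at C1 before O8 accepted the hydrogen therefore does not hold. For the two bonds of the methylene carbon, along the path C7-C1 lags behind C3-C7. On the two oxygen-hydrogen bonds, the blind forecast that the two bonds would change together along the path holds: along the path O9-H9 and O8-H9 change together. On the form of the path as a whole, the forecast that the path would run in two stages does not hold: the path runs in one stage.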